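Problem. The reaction is `[H]/N=[C:3](\N)[N:2](N)[CH2:1][NH:4]O>>N[N:2]=[CH2:1].[H]/N=[C:3](\N)[NH:4]O`. How high is the barrier above the reactant, and where does the transition state stand between the two sides? The answer is wanted in the following convention. The saddle point and the energies are the RGD1 data set's: electronic energies at B3LYP-D3/TZVP in the gas phase, each side as the set optimised it, each molecule on its own. The set assigned the saddle point to this reaction with a trained classifier and reports no path followed from it at a DFT level. Bond orders (Wiberg, IAO basis) and IAO charges are ours, at B3LYP-D3(BJ)/def2-SVP on the set's geometries.

Solution. The structures fix the bonds. In the reactant `[H]/N=[C:3](\N)[N:2](N)[CH2:1][NH:4]O` the amidine carbon C3 is bonded to N2, and the methylene carbon C1 joins N2 to N4, which bears the hydroxyl group. In the products C3 is bonded to N4. So N4-C3 forms, N2-C3 breaks, C1-N4 breaks, and C1-N2 rises to a double bond. The reacting atoms C3, N2, C1 and N4 form a ring of four atoms at the transition state.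

What would one expect from the structures alone? The forecaster reasoned that the conjugated amidine carbon would resist attack by N4, so that the forming bond should be long. It reasoned that the same conjugation would ease the departure of N2, and it expected the breaking bond to be somewhat longer than the forming one. The forecaster thought that a four-membered arrangement with two partial bonds should be costly, and it expected the conjugation and comfortable products to temper that cost.

Now the geometry of the ring. The optimised saddle point has lengths of 1.54 Å for N4-C3 and 2.17 Å for N2-C3 and 1.72 Å for C1-N4 at the transition state. For the forming bond, the forecast of 1.80 Å for N4-C3 is 0.26 Å longer than the calculated value. The forecast of 1.92 Å for N2-C3 is 0.25 Å shorter than the calculated value.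

How far has each bond come? In bond orders, N4-C3 stands at 75% of its change in bond order, and N2-C3 stands at 78% of its change in bond order. For the other breaking bond, C1-N4 stands at 40% of its change in bond order. N4-C3 is further along than C1-N4 at the transition state. On the position of the saddle point: this is a late transition state.

Finally the energies. The calculation gives a barrier above the reactant that comes to 54.6 kcal/mol. Against this number, the blind forecast of 36.0 kcal/mol for the barrier lies 18.6 kcal/mol under the calculated value. The two sides differ by a reaction energy that comes to 12.1 kcal/mol. The way back has a reverse barrier above the separate products that comes to 42.4 kcal/mol.

In short: a barrier of 54.6 kcal/mol above the reactant at B3LYP-D3/TZVP; a late transition state.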